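In `C[Si](C)(C)O/[CH:8]=[CH:6]/[CH2:4][Si:5](F)(F)F>>C[Si](C)(C)O[C@@H:8]([CH:6]=[CH2:4])[Si:5](F)(F)F`, the bond Si5-C8 has to be made and the bond Si5-C4 has to be broken. The step drawn here, read from left to right, is a 1,3-silyl shift of an allylsilane. In the reactant, Si5 carries three fluorines and is bonded to C4, a methylene carbon attached to the double bond C6-C8, and C8 bears the oxygen of the trimethylsilyl ether. In the product, C8 is a stereocentre bearing that oxygen, Si5, C6 and a hydrogen, and C4 is a terminal methylene carbon. C4-C6 rises to a double bond, and C6-C8 drops to a single bond.

The saddle point of this step and the minima on both sides were optimised at B3LYP-D3(BJ)/def2-SVP, and every other level here is a single point on those structures. How high is the barrier for moving the trifluorosilyl group from C4 to C8? How far does that number differ from level to level?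

The level is B3LYP-D3(BJ)/def2-SVP in the gas phase and the energies are given in electronic energy, unless something else is named; a barrier is counted from the reactant at its lowest located minimum. The shifts come one functional after another, and within a functional one basis set after another. For the first of the other levels, set against B3LYP-D3(BJ)/def2-SVP, B3LYP/6-31G(d)//B3LYP-D3(BJ)/def2-SVP raises the barrier, counted from the reactant at its lowest located minimum, by 1.7 kcal/mol, both in electronic energy in the gas phase. A change of functional comes next: set against B3LYP-D3(BJ)/def2-SVP, PBE0-D3(BJ)/def2-SVP//B3LYP-D3(BJ)/def2-SVP lowers the barrier, counted from the reactant at its lowest located minimum, by 3.3 kcal/mol, both in electronic energy in the gas phase. A change of basis set then gives this case: set against B3LYP-D3(BJ)/def2-SVP, PBE0-D3(BJ)/def2-TZVP//B3LYP-D3(BJ)/def2-SVP moves the barrier, counted from the reactant at its lowest located minimum, by 0.9 kcal/mol, which counts as about the same, both in electronic energy in the gas phase. For the last of the four levels, set against B3LYP-D3(BJ)/def2-SVP, ωB97X-D/def2-TZVP//B3LYP-D3(BJ)/def2-SVP raises the barrier, counted from the reactant at its lowest located minimum, by 2.4 kcal/mol, both in electronic energy in the gas phase.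

What barrier stands at each level, taken in that order? One set of structures, the saddle point and the minima on both sides as optimised at B3LYP-D3(BJ)/def2-SVP, gives a barrier in electronic energy above the reactant at its lowest located minimum in the gas phase of 49.4 kcal/mol at B3LYP-D3(BJ)/def2-SVP, 51.1 kcal/mol at B3LYP/6-31G(d), 46.1 kcal/mol at PBE0-D3(BJ)/def2-SVP, 48.5 kcal/mol at PBE0-D3(BJ)/def2-TZVP and 51.8 kcal/mol at ωB97X-D/def2-TZVP.

Now the reaction energies, in the same order of levels. The step from `C[Si](C)(C)O/C=C/C[Si](F)(F)F` to `C=C[C@H](O[Si](C)(C)C)[Si](F)(F)F` comes with a 9.1 kcal/mol reaction energy between the reactant and the product, each at its lowest located minimum, in electronic energy at B3LYP-D3(BJ)/def2-SVP in the gas phase. Beside it stands a 9.2 kcal/mol reaction energy between the reactant and the product, each at its lowest located minimum, in electronic energy at B3LYP/6-31G(d)//B3LYP-D3(BJ)/def2-SVP in the gas phase. With the change of functional, the calculation finds a 10.4 kcal/mol reaction energy between the reactant and the product, each at its lowest located minimum, in electronic energy at PBE0-D3(BJ)/def2-SVP//B3LYP-D3(BJ)/def2-SVP in the gas phase. The change of basis set brings a 9.7 kcal/mol reaction energy between the reactant and the product, each at its lowest located minimum, in electronic energy at PBE0-D3(BJ)/def2-TZVP//B3LYP-D3(BJ)/def2-SVP in the gas phase. The sequence closes with a 9.4 kcal/mol reaction energy between the reactant and the product, each at its lowest located minimum, in electronic energy at ωB97X-D/def2-TZVP//B3LYP-D3(BJ)/def2-SVP in the gas phase.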